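`C[S@:2]([CH2:8][C:7](C=O)=[CH2:5])=[O:9]>>C[S:2][O:9][CH2:5][C:7](C=O)=[CH2:8]`

`CCO[C:7](=[CH2:5])[CH2:8][S@@:2](C)=[O:9]>>CCO[C:7]([CH2:5][O:9][S:2]C)=[CH2:8]`

As drawn, from left to right, either reaction is a [2,3]-sigmatropic rearrangement of an allylic sulfoxide or selenoxide (the Mislow-Evans type).

One change separates the two structures: the group on C7, a formyl group in the formyl member and an ethoxy group in the ethoxy member. Otherwise the molecules are identical. Each reactant is a methyl sulfoxide: S2 carries a methyl group, O9 and the methylene C8, and C8 is bonded to C7, which is double-bonded to the terminal methylene C5. The bond changes are the same in both: C5-O9 forms and C8-S2 breaks. C5-C7 drops to a single bond, C7-C8 rises to a double bond, and S2-O9 drops to a single bond. Note where the group sits: C7 keeps both its carbon neighbours, and it stands directly next to C5 and C8, the carbons where one bond forms and the other breaks. Each product is an open-chain sulfenate ester: S2 carries the methyl group and O9, O9 carries C5, and C8 is now the terminal methylene on C7.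

The energies at both levels rest on the geometries optimised at B3LYP-D3(BJ)/def2-SVP; electronic energy and the gas phase apply to every barrier here; a gap is called only where it is larger than 1.0 kcal/mol; the zero of both barriers is the reactant at its lowest located minimum.

At B3LYP/def2-SVP one finds a barrier of 13.2 kcal/mol for the formyl member and of 19.1 kcal/mol for the ethoxy member; the formyl member's is the lower by 5.9 kcal/mol.

The formyl member comes to a barrier of 13.2 kcal/mol at B3LYP-D3(BJ)/def2-SVP, the ethoxy member to one of 17.0 kcal/mol, a gap of 3.8 kcal/mol with the formyl member as the lower.

The formyl member's barrier moves by 0.0 kcal/mol from B3LYP/def2-SVP to B3LYP-D3(BJ)/def2-SVP, the ethoxy member's by -2.1 kcal/mol; the ethoxy member's barrier less the formyl member's makes a gap of +5.9 kcal/mol before the change and of +3.8 kcal/mol after, a move of 2.1 kcal/mol.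

Taking the counted pairs of the class together, 156 pairs of 125 reactions, a gap moves by 0.5 kcal/mol in the median where a barrier moves by 0.9 kcal/mol (sizes alone), and by 1.6 kcal/mol or less in eight pairs of ten; where the gap is called at B3LYP/def2-SVP, in 88 pairs, the order holds at B3LYP-D3(BJ)/def2-SVP in 72, turns in none and is too close to call in 16; this pair is one of those counted.

For a further pair of this class, what the gap is at B3LYP/def2-SVP serves as the estimate at B3LYP-D3(BJ)/def2-SVP, and eight of ten stay within 1.6 kcal/mol of that; a barrier by itself moves by 0.9 kcal/mol in the median, more than a gap (0.5 kcal/mol) but less than twice as far; the 1.6 kcal/mol comes from the spread of the gaps' moves and says nothing of the error of either level.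

For this pair the gap's move is 2.1 kcal/mol: beyond the 1.6 kcal/mol that covers eight cases of ten; the order of the two holds, with the formyl member the lower at B3LYP/def2-SVP as at B3LYP-D3(BJ)/def2-SVP.

How often such an estimate holds was counted on some computed cases of the class; for further cases it may hold less often.

The def2-SVP basis is too small for the bonds of oxidised sulfur. With the geometries unchanged, a better level, ωB97M-V/def2-TZVP, gives barriers of 24.2 kcal/mol for the formyl member and 32.8 kcal/mol for the ethoxy member.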